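`C[n:8]1ccc[cH:3]1`

Let us start at the board with what both reactions share. In each we have a five-membered ring holding one nitrogen, N8, and next to it a ring carbon, C3, that carries the hydrogen H3. In each, H3 leaves C3 and lands on N8: C3-H3 breaks, N8-H3 forms. The three reacting atoms close a ring of three atoms at the transition state. The product as drawn has a formal positive charge on N8 and a formal negative charge on C3, in both cases.

Now the one change. We draw the methyl member as `C[n:8]1ccc[cH:3]1>>C[NH+:8]1C=CC=[C-:3]1` and the hydrogen member as `c1c[cH:3][nH:8]c1>>C1=C[NH2+:8][C-:3]=C1`. The group that varies sits on N8 itself, which is the atom that receives H3. It is a methyl group in `C[n:8]1ccc[cH:3]1` and a hydrogen in `c1c[cH:3][nH:8]c1`. The varied position is on an atom that takes on a new bond, and one atom away from C3.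

What do we want to know? How high is the climb for such a shift, and what does the group on N8 do to it? Does the new bond to N8 stand at a different point at the saddle? Does the charge on N8 differ?

A word on conventions before any energy goes on the board: barriers are counted from the minimum at the reactant end of the path; unless something else is named they are given in electronic energy, in the gas phase, at ωB97M-V/def2-TZVP//B3LYP-D3(BJ)/def2-SVP. At this level of theory, from the hydrogen member to the methyl member the barrier goes down by 1.9 kcal/mol, from 89.1 kcal/mol to 87.2 kcal/mol.

Next we look at the two saddle points, and for that we need one further convention: the bond orders are of Wiberg's kind, in the IAO basis and the charges are IAO charges, at B3LYP-D3(BJ)/def2-SVP. The group sits on N8. N8-H3 is the bond we ask about at the start. The calculation gives that N8-H3 stands at 60% of its change in bond order at the transition state of the methyl member, and that N8-H3 stands at 61% of its change in bond order at the transition state of the hydrogen member. Then the bond at C3. Within each saddle point, at the transition state of the methyl member, C3-H3 and N8-H3 are about equally far along, and at the transition state of the hydrogen member, C3-H3 and N8-H3 are about equally far along. As for the place along the path, the calculation finds that the transition state is late in both members. Setting the members side by side, this level of theory gives that the two members are about the same in the share of its change in bond order that N8-H3 has made, the share of its change in bond order that C3-H3 has made, the charge on H3 and the charge on C3, all at the transition state.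

That leaves the atom that bears the varied group. For N8 the calculation gives that the charge on N8 at the transition state of the methyl member, -0.08 e, is more positive than that at the transition state of the hydrogen member, -0.22 e.

Where does the step end in each case? At this level, the reaction energy in electronic energy between the minima at the two ends of the path at ωB97M-V/def2-TZVP//B3LYP-D3(BJ)/def2-SVP in the gas phase for the methyl member, 75.0 kcal/mol, is lower than that for the hydrogen member, 76.6 kcal/mol.

What comes with the lower barrier in this pair? Take the charge on N8.

In this pair the lower barrier at ωB97M-V/def2-TZVP goes with the more positive charge on N8 at the transition state.

Now the reaction energies.

In this pair the lower barrier goes with the lower reaction energy between the minima at the two ends of the path.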